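A: Take the structures as drawn: `C[C:4]#[N+:5][C-:3](c1cc(F)cc(F)c1)/[CH:1]=[C:7](/C)[CH3:10]>>C/[CH:4]=[N:5]/[C:3](c1cc(F)cc(F)c1)=[CH:1]\[C:7](C)=[CH2:10]`. C4 carries a methyl group and is triple-bonded to N5, which bears the positive charge. C3, next to N5, bears the negative charge, a phenyl ring with two fluorines, and the vinyl carbon C1. C1 is double-bonded to C7, and C7 holds two methyl groups, one of them C10, with H10 on it.

B: What must change?

A: H10-C4 forms and H10-C10 breaks. C10-C7 rises to a double bond, C1-C3 rises to a double bond, C4-N5 drops to a double bond, and C7-C1 drops to a single bond.

As drawn, from left to right, this step is a [1,6] shift of hydrogen from a methyl group, cis to the dipole on the far carbon of the vinyl group, to the nitrile carbon of a C-vinyl nitrile ylide, giving a 2-azatriene.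

B: How high is the saddle point for that move? And how far does the number depend on the kind of energy quoted and on the method?

A: One convention comes ahead of any height: what follows is electronic energy at ωB97M-V/def2-TZVP on geometries from B3LYP-D3(BJ)/def2-SVP in the gas phase, with each barrier counted from the reactant at its lowest located minimum, wherever nothing else is named. The calculation places the saddle point at a barrier of 14.4 kcal/mol above the reactant at its lowest located minimum, in electronic energy at ωB97M-V/def2-TZVP//B3LYP-D3(BJ)/def2-SVP in the gas phase.

B: And with zero-point energy included?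

A: The step then has a barrier of 12.0 kcal/mol above the reactant at its lowest located minimum, in electronic energy with zero-point energy at ωB97M-V/def2-TZVP//B3LYP-D3(BJ)/def2-SVP in the gas phase.

B: Enthalpy?

A: That kind of energy gives a barrier of 11.2 kcal/mol above the reactant at its lowest located minimum, in enthalpy at ωB97M-V/def2-TZVP//B3LYP-D3(BJ)/def2-SVP in the gas phase.

B: Free energy?

A: The saddle point stands at a barrier of 13.4 kcal/mol above the reactant at its lowest located minimum, in free energy (harmonic, 1 atm) at ωB97M-V/def2-TZVP//B3LYP-D3(BJ)/def2-SVP in the gas phase. The Grimme treatment of the low modes gives a barrier of 12.9 kcal/mol above the reactant at its lowest located minimum, in free energy (low modes after Grimme, 1 atm) at ωB97M-V/def2-TZVP//B3LYP-D3(BJ)/def2-SVP in the gas phase.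

B: And the standard state?

A: The standard state of a free energy for dissolved species is the reference concentration to which every species is referred. On that footing the harmonic treatment gives a barrier of 13.4 kcal/mol above the reactant at its lowest located minimum, in free energy (harmonic, 1 M) at ωB97M-V/def2-TZVP//B3LYP-D3(BJ)/def2-SVP in the gas phase. The Grimme treatment gives a barrier of 12.9 kcal/mol above the reactant at its lowest located minimum, in free energy (low modes after Grimme, 1 M) at ωB97M-V/def2-TZVP//B3LYP-D3(BJ)/def2-SVP in the gas phase.

B: What do other levels give on the same geometries?

A: Keeping the structures of the saddle point and of the minima on both sides as B3LYP-D3(BJ)/def2-SVP gave them, the barrier in electronic energy above the reactant at its lowest located minimum in the gas phase is 10.9 kcal/mol at B3LYP-D3(BJ)/def2-SVP, 15.2 kcal/mol at M06-2X/def2-TZVP, 10.4 kcal/mol at PBE0-D3(BJ)/def2-TZVP, 13.7 kcal/mol at ωB97X-D/def2-TZVP and 14.4 kcal/mol at ωB97M-V/def2-TZVP.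

B: And each against the level of the geometry itself?

A: From B3LYP-D3(BJ)/def2-SVP to M06-2X/def2-TZVP//B3LYP-D3(BJ)/def2-SVP the barrier, counted from the reactant at its lowest located minimum, rises by 4.3 kcal/mol; both barriers are in electronic energy in the gas phase. Next, from B3LYP-D3(BJ)/def2-SVP to PBE0-D3(BJ)/def2-TZVP//B3LYP-D3(BJ)/def2-SVP the barrier, counted from the reactant at its lowest located minimum, moves by 0.5 kcal/mol: the two values count as about the same; both barriers are in electronic energy in the gas phase. Then, from B3LYP-D3(BJ)/def2-SVP to ωB97X-D/def2-TZVP//B3LYP-D3(BJ)/def2-SVP the barrier, counted from the reactant at its lowest located minimum, rises by 2.8 kcal/mol; both barriers are in electronic energy in the gas phase.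

B: Where does the step lead?

A: The path shows a reaction energy of -15.6 kcal/mol between the minima at the two ends of the path, in electronic energy at B3LYP-D3(BJ)/def2-SVP in the gas phase. The step has a reaction energy of -21.6 kcal/mol between the minima at the two ends of the path, in electronic energy at ωB97M-V/def2-TZVP//B3LYP-D3(BJ)/def2-SVP in the gas phase.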